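`O=[C:2]1[CH2:7][C:8](c2ccccn2)=[C:3](Cl)[CH2:4][O:6]1`

The bonds to be broken are two, and the bonds to be made are double bonds between atoms already joined: C7-C2 breaks, C4-O6 breaks, C7-C8 rises to a double bond, C3-C4 rises to a double bond, O6-C2 rises to a double bond, and C8-C3 drops to a single bond. As drawn, the whole change is `O=[C:2]1[CH2:7][C:8](c2ccccn2)=[C:3](Cl)[CH2:4][O:6]1>>O=[C:2]=[O:6].Cl[C:3]([C:8](c1ccccn1)=[CH2:7])=[CH2:4]`.

The reactant, `O=C1CC(c2ccccn2)=C(Cl)CO1`, is a cyclic ester built on a six-membered ring that holds one carbon-carbon double bond. The labelled drawing is `O=[C:2]1[CH2:7][C:8](c2ccccn2)=[C:3](Cl)[CH2:4][O:6]1`. Going round it, C2 is the carbonyl carbon; it carries the carbonyl oxygen outside the ring and is bonded to the ring oxygen O6 and to the methylene carbon C7. C7 is bonded to C8, C8 is doubly bonded to C3, C3 is bonded to the second methylene carbon C4, and C4 is bonded to O6.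

Two groups sit on the ring's double bond. C8 bears a pyridine ring, attached through the carbon next to the pyridine nitrogen, and C3 bears a chlorine atom. C7 and C4 carry only hydrogen besides their ring bonds.

Two molecules come out of the step. C2, O6 and the carbonyl oxygen make up carbon dioxide, `O=C=O`. The four remaining ring carbons stay joined as one chain, `[CH2:4]=[C:3](Cl)[C:8](=[CH2:7])c1ccccn1`, in the order C7, C8, C3, C4. C7 and C4 are its two methylene ends. C8 keeps the pyridine ring and C3 keeps the chlorine atom, so both groups stand on the inner carbons of the chain, on neighbouring atoms, as they did in the ring.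

A card of this reaction's class is counted over 38 reactions that we have computed ourselves, each with a path that joins its two ends; each is, as drawn, a retro-hetero-Diels-Alder loss of carbon dioxide from a 3,6-dihydro-2-pyranone to a diene; all of them start from a 3,6-dihydro-2-pyranone with groups at positions 4 and 5, and have an aryl or hetaryl group as their varied group. At ωB97M-V/def2-TZVP//B3LYP-D3(BJ)/def2-SVP in the gas phase, all energies are electronic; a barrier counts from the minimum at the reactant end of the path. The card's barriers have a median of 44.5 kcal/mol; eight of ten lie between 43.0 kcal/mol and 48.5 kcal/mol. As an estimate for a member left out, the median of the others has a mean absolute error of 1.7 kcal/mol; for 71% of the members it lies within two kcal/mol. This reaction's own estimate, made without it, is 44.5 kcal/mol. The barrier from the calculation itself is 45.1 kcal/mol. That lies inside the span of the card's middle eight tenths. At 0.6 kcal/mol too low, the estimate's miss is smaller than the card's mean error of 1.7 kcal/mol. At the saddle point, for C7-C2 eight of ten of the card's reactions have 1.70 Å to 1.78 Å, the card estimates 1.75 Å, and the calculation gives 1.73 Å; for C4-O6 eight of ten of the card's reactions have 2.17 Å to 2.25 Å, the card estimates 2.22 Å, and the calculation gives 2.22 Å. Judged by how far the bond changes have come, the transition state is central.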